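The bonds to be made and broken stand in the reaction as drawn: `CS[C:6](=[S:7])[O:8][CH2:9][CH2:1]CC#N>>CS[C:6]([SH:7])=[O:8].N#CC[CH:1]=[CH2:9]`. As drawn, from left to right, this step is a Chugaev elimination. H1-S7 has to form, while H1-C1 and C9-O8 have to break. That makes one bond formed and two broken, and three further bonds change their drawn order.

The reactant `CS[C:6](=[S:7])[O:8][CH2:9][CH2:1]CC#N` is one open chain with no ring in it. Reading along it from the sulfur end, a methyl group is bonded to a sulfur atom, and that sulfur is bonded to C6. C6 has two further partners: S7, joined by a double bond, and O8, joined by a single bond. O8 is bonded to C9, a methylene carbon with two hydrogens of its own. C9 is bonded to C1. C1 carries H1, one further hydrogen, and a cyanomethyl arm, which is a methylene group ending in the cyano group.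

So the hydrogen that moves stands on the carbon next to C9, and the sulfur that takes it is the double-bonded one on C6. H1 leaves C1 and ends up on S7. C9-O8 breaks, which takes the carbon chain off the oxygen. C1-C9 rises to a double bond. O8-C6 rises to a double bond, and C6-S7 drops to a single bond. At the saddle point the reacting atoms H1, S7, C6, O8, C9 and C1 form a ring of six atoms. The methylthio group on C6 and the cyanomethyl arm on C1 stay as drawn.

Two molecules come away: `CS[C:6](=[O:8])[SH:7]`, now a thiol at S7 with a carbonyl at C6, and the alkene `[CH2:9]=[CH:1]CC#N`, with C9 as its methylene end.

In this class one molecule passes through the saddle point; level, geometries and harmonic frequencies: B3LYP-D3(BJ)/def2-SVP; an ideal gas, 298.15 K, 1 atm; barriers count from the reactant at its lowest located minimum. Added here are the changes in zero-point energy and thermal enthalpy and the entropy term, which is minus the temperature times the change in entropy. This reaction's barrier: 41.0 kcal/mol in electronic energy, 35.1 kcal/mol in free energy; the correction is -5.9 kcal/mol. One molecule keeps its translation and nearly all its rotation: the entropy term alone comes to -1.1 kcal/mol. Four in five of 109 counted reactions of the class show a correction from -5.9 kcal/mol to -3.2 kcal/mol, median -4.8 kcal/mol; here it lies at the lower end of that range. A margin of 1.6 kcal/mol around the electronic barrier less 4.8 kcal/mol took in at least four in five of these reactions: keep it for a further reaction. What the median correction gives here, 36.2 kcal/mol, misses the computed 35.1 kcal/mol by 1.1 kcal/mol: inside the margin.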